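`NC(=O)[C@@H:4]1[CH:2]=[CH:1][CH2:5]1`

The bonds to be made and broken all lie among C4, C2, C1 and C5 in `NC(=O)[C@@H:4]1[CH:2]=[CH:1][CH2:5]1>>NC(=O)/[CH:4]=[CH:2]/[CH:1]=[CH2:5]`. The step drawn here, read from left to right, is an electrocyclic ring opening of a cyclobutene.

What is the starting molecule? Read along the ring of `NC(=O)[C@@H:4]1[CH:2]=[CH:1][CH2:5]1`, the atoms run C4, C2, C1, C5 and back to C4, a ring of four carbons. C2 and C1 share the double bond of the ring, and each carries one hydrogen. C5 is a methylene carbon. C4 carries one hydrogen and the amide group, the one substituent on the ring, and it is the stereocentre of the molecule as drawn.

What is the product? The structure `[CH2:5]=[CH:1]/[CH:2]=[CH:4]/C(N)=O` has no ring. It is an open chain running from the amide group through C4, C2 and C1 to C5, with a methylene end at C5. Its two carbon-carbon double bonds are joined by one single bond, and the amide group stands on the end of that diene opposite the methylene end.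

Which bonds change between these two structures? C4-C5 breaks, and this is the one bond lost. No new bond forms between atoms that were apart. C4-C2 rises to a double bond. C1-C5 rises to a double bond. C2-C1 drops to a single bond. One bond breaks, then, and three bonds change their order, all within the same step.

What stands at the reacting atoms? The amide group sits directly on C4, at one end of the breaking bond, through its carbonyl carbon. The other end of that bond, C5, bears two hydrogens. C2 and C1 bear hydrogen alone. C4 is a stereocentre in the reactant and carries none in the product, where the amide group and C1 are drawn trans across the C4-C2 double bond.

What shape does the step pass through? In the transition state the amide carbonyl group is s-cis to the forming C4-C2 double bond.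

How far has C4-C5 gone at that point?

Energies are electronic, at B3LYP-D3(BJ)/def2-SVP in the gas phase, counted from the minimum at the reactant end of the path; how far a bond has come means the share made of its change in Wiberg bond order between the path's two ends. The step has a barrier of 30.4 kcal/mol and a reaction energy of -13.4 kcal/mol. At the saddle point C4-C5 measures 2.15 Å (bond order 0.60). At the saddle point the breaking bond has come 42% of its way; its class, 210 steps computed alike, has a median of 45%, with eight of ten from 41% to 49%: this step lies at the lower edge of that span, within a point of its end. Up to a reaction energy of -9.5 kcal/mol, their median, these steps make up the more downhill half, with saddle points at a median of 46%; the other half at 43%: 3 points apart, the more downhill half the further along, but step by step no tie bears it out (a correlation of +0.08 between reaction energy and progress): in this class the two halves do not part clearly; this step is of the more downhill half. Three classes computed alike, in the order of their median reaction energies, each with that median and with the median of how far the bonds have come at its saddle points: a 1,3-dipolar cycloaddition of an azide to an alkyne, 145 steps: -66.6 kcal/mol, 22%; a [2+2] cycloaddition of a ketene with a carbonyl compound to a beta-lactone, 342 steps: -30.7 kcal/mol, 34%; this step's class, 210 steps: -9.5 kcal/mol, 45%. Eight of ten or more of the steps of this step's class keep within 4 points of its median; allow for as much on a next step of the class.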